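`C[S@:9]([CH2:3][CH3:6])=[N:4]C(=O)OC1CCCC1`

The sulfur S9 carries a methyl group and an ethyl group, and the ethyl group is attached through its methylene carbon C3. Next to C3 stands the terminal methyl carbon C6, and one of its three hydrogens is named H6. The sulfur is also bonded to the nitrogen N4, and N4 carries a carbonyl group that ends in a cyclopentyl ester oxygen. The step as drawn is `C[S@:9]([CH2:3][CH3:6])=[N:4]C(=O)OC1CCCC1>>[CH2:6]=[CH2:3].C[S:9][NH:4]C(=O)OC1CCCC1`. As drawn, from left to right, this step is a syn elimination of a sulfilimine over five centres, the nitrogen taking the beta hydrogen, giving an alkene and a sulfenamide.

The left side is one molecule, the sulfilimine `[CH3:6][CH2:3][S@@:9](C)=[N:4]C(=O)OC1CCCC1`. The right side is two molecules, ethene, `[CH2:6]=[CH2:3]`, and the sulfenamide `C[S:9][NH:4]C(=O)OC1CCCC1`. One bond is new on the product side: H6-N4 forms, giving the sulfenamide its N-H bond. Two bonds are gone: H6-C6 breaks, and C3-S9 breaks, which parts the two-carbon unit from the sulfur. C6-C3, a single bond on the left, rises to a double bond on the right. C6 is a methyl carbon and C3 a methylene carbon in the sulfilimine, and both are methylene ends in ethene. The sulfur-nitrogen link is drawn double on the left and single on the right. S9 is drawn with a set configuration and three substituents on the left, and with two substituents and no configuration on the right.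

The class is one in which one molecule becomes two; energies, geometries and harmonic frequencies alike come from B3LYP-D3(BJ)/def2-SVP, gas phase; the two reaction energies told here are taken between the separate, relaxed molecules of the two sides, as the product side's energy less the reactant side's; free energies are for ideal gases at 298.15 K, each species at 1 atm; the entropy term of a correction is minus that temperature times the change of entropy, so a loss of entropy gives it a plus sign. The electronic reaction energy of this step, -5.8 kcal/mol, becomes -19.4 kcal/mol in free energy: the correction amounts to -13.6 kcal/mol. One molecule ends as two, so vibration has turned into free motion: the entropy term alone comes to -12.0 kcal/mol; zero-point energy and thermal enthalpy make up the other -1.6 kcal/mol of the correction. Whatever the class, over 8,900 computed steps in which one molecule becomes two, the largest with 27 non-hydrogen atoms, the correction has a median of -15.2 kcal/mol, and four in five lie between -17.1 kcal/mol and -13.4 kcal/mol; for a step whose class is not counted, that gives the rule by the count of molecules: electronic reaction energy less 15.2 kcal/mol, margin 1.9 kcal/mol. The margin is too narrow for some kinds of splitting, though, which take off about 18 kcal/mol. In this one class 95 steps are counted: median correction -13.7 kcal/mol, four fifths of them between -15.0 kcal/mol and -13.3 kcal/mol; the step told here stands inside that range. For a further step of the class: take 13.7 kcal/mol off its electronic reaction energy to obtain the one in free energy; margin 1.3 kcal/mol, and at least four in five of the counted corrections lie that near the median; both margins are on the correction between the two kinds of energy, neither on the level's own error. For this step the estimate by the count of molecules is -21.0 kcal/mol, the computed value -19.4 kcal/mol: 1.6 kcal/mol away, inside the count's margin of 1.9 kcal/mol. With the class's median instead, -5.8 kcal/mol less 13.7 kcal/mol makes -19.5 kcal/mol, 0.1 kcal/mol away from the computed -19.4 kcal/mol, inside the class's margin of 1.3 kcal/mol; on this step the class's rule is the closer of the two.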